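On seeing `CON(C)[CH2:3][N:9](C)[C:1](=O)O>>CON(C)/[CH:3]=[N:9]/C.O=[CH:1]O`, the forecaster thought of a fragmentation within a single molecule. As drawn, C3 is bonded to two nitrogens: the one bearing the methoxy and methyl groups, and N9, which also bears a methyl group and the carboxyl carbon C1. C3 carries H3 among its hydrogens. On the product side stand `C/[N:9]=[CH:3]/N(C)OC` and `O=[CH:1]O`. The bond C1-H3 forms, C3-H3 and N9-C1 break, and C3-N9 rises to a double bond.

The forecaster reasoned that H3 would cross only one intervening atom, so that C3, N9, C1 and H3 should make up a ring of four atoms at the transition state. The forecaster judged such a ring to be costly. In that arrangement H3 would have to sit nearly between the two carbons, and the angles at N9 and H3 would have to close up. The forecaster expected the substituents to help somewhat. The lone pair on the methoxy-bearing nitrogen should feed the developing double bond between C3 and N9, and C3 should thereby gain iminium-like stabilisation. The forecaster pictured the moving hydrogen as having hydride character, and it reasoned that the carbonyl at C1 would make C1 a reasonable acceptor. The forecaster argued that breaking N9-C1 would set free a stable small acid. It concluded that the four-membered geometry would still outweigh all of this in the height of the barrier.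

At the transition state the forecaster expected the forming C1-H3 bond to be stretched. It reasoned that N9-C1 would be considerably lengthened yet remain unsevered, since C1 would let go of the nitrogen only once the hydride had largely arrived. The forecaster judged that every bond change would be partly advanced at that point, and it concluded that the transition state would be central.

For the energies, the level is ωB97M-V/def2-TZVP//B3LYP-D3(BJ)/def2-SVP in the gas phase and the energies are given in electronic energy, unless something else is named; a barrier is counted from the minimum at the reactant end of the path. Across the whole step the computed path has a reaction energy of 18.1 kcal/mol in electronic energy between the minima at the two ends of the path at ωB97M-V/def2-TZVP//B3LYP-D3(BJ)/def2-SVP in the gas phase. For the climb itself the calculation gives a barrier in electronic energy above the minimum at the reactant end of the path at ωB97M-V/def2-TZVP//B3LYP-D3(BJ)/def2-SVP in the gas phase that comes to 79.1 kcal/mol. The blind forecast of 44.0 kcal/mol for the barrier in electronic energy above the minimum at the reactant end of the path at ωB97M-V/def2-TZVP//B3LYP-D3(BJ)/def2-SVP in the gas phase came out 35.1 kcal/mol too low.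

The geometry comes next, beginning with the bond to be made. Here the optimised structures have C1-H3 measuring 1.11 Å at the product end of the path and C1-H3 measuring 1.32 Å at the transition state. The forecast of 1.40 Å for C1-H3 came out 0.08 Å too long, which counts as a hit. For the bond from N9 to the carboxyl carbon, the path opens with N9-C1 measuring 1.37 Å at the reactant end of the path and continues to N9-C1 measuring 1.52 Å at the transition state. The forecast of 1.85 Å for N9-C1 came out 0.33 Å too long. The bond that H3 leaves has C3-H3 measuring 1.10 Å at the reactant end of the path and C3-H3 measuring 1.74 Å at the transition state. C1-H3 at the transition state, 1.32 Å, is shorter than C3-H3, 1.74 Å.

To follow the bonds beyond their lengths, note that by bond order is meant the Wiberg bond order in the IAO basis, by charge the IAO charge, at B3LYP-D3(BJ)/def2-SVP. The saddle point then shows a C1-H3 bond order of 0.57 at the transition state, a C3-H3 bond order of 0.22 and an N9-C1 bond order of 0.80. Alongside them stands a C3-N9 bond order of 1.08. The migrating atom carries 0.13 e on H3 at the reactant end of the path and -0.06 e on H3 at the transition state. Its former partner has -0.05 e on C3 at the reactant end of the path and 0.16 e on C3 at the transition state. The nitrogen of the breaking bond has -0.19 e on N9 at the reactant end of the path and -0.30 e on N9 at the transition state. Its carbon has 0.56 e on C1 at the reactant end of the path and 0.47 e on C1 at the transition state.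

How does the motion run along the path? The path has a single stage. Along the path C3-H3 changes before N9-C1, and along the path C3-H3 and C1-H3 change together. How far have the three bonds come at the saddle point? C1-H3 has made 64% of its change in bond order at the transition state. C3-H3 has made 77% of its change in bond order, and N9-C1 has made 32% of its change in bond order. The three forming and breaking bonds have made 57% of their change in bond order on average, with a synchronicity of 0.78 at the transition state. The blind forecast that the transition state would be central holds: the transition state is central.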